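Start with the ring of atoms in which the bonds change, and read it from the drawing: `CC(=O)c1ccc([C@H:3]2[CH:6]=[CH:9][CH2:4][O:5][S@@:7]2=O)cc1>>CC(=O)c1ccc(/[CH:3]=[CH:6]/[CH:9]=[CH2:4])cc1.O=[S:7]=[O:5]`. The step drawn here, read from left to right, is a retro-hetero-Diels-Alder loss of sulfur dioxide from a sultine to a diene.

What do you have on the left? One molecule, a sultine, and you walk its ring as C3, C6, C9, C4, O5, S7 and back to C3: four carbons, one oxygen and one sulfur. The only double bond within this ring joins C6 and C9. What sits at the reacting atoms? C3 bears one hydrogen and a benzene ring, which carries an acetyl group para to C3. C6 and C9 bear one hydrogen each, and C4 is a methylene carbon bonded to O5. S7 bears a doubly bonded oxygen outside the ring and is joined to O5 by a single bond. C3 and S7 are both stereocentres as drawn.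

Which bonds have to go? C3-S7 breaks and C4-O5 breaks, so the ring opens at two places and one molecule becomes two. What is new on the right? In the open chain, C3-C6 rises to a double bond, trans as drawn, C9-C4 rises to a double bond at a methylene end, and C6-C9 drops to a single bond. O5-S7 rises to a double bond, and S7 now bears two doubly bonded oxygens. At the saddle point the reacting atoms form a ring of six atoms, exo in shape.

One level throughout, B3LYP-D3(BJ)/def2-SVP, geometries and harmonic frequencies included; 298.15 K, an ideal gas at 1 atm; in this class one molecule passes through the saddle point; each barrier is taken from the reactant at its lowest located minimum. The Gibbs free energy of activation is the electronic barrier plus the changes in zero-point energy and thermal enthalpy, plus the entropy term, which is minus the temperature times the change in entropy. -2.0 kcal/mol: that is the correction of this step, whose barrier is 17.3 kcal/mol in electronic energy and 15.3 kcal/mol in free energy. The entropy term alone comes to -0.5 kcal/mol: a single molecule keeps its translation and nearly all its rotation on the way to the saddle point. 324 of this class's steps give a median correction of -1.9 kcal/mol; their middle four fifths span -2.3 kcal/mol to -1.2 kcal/mol; the step told here lies inside that range. For a further step of the class: its electronic barrier less 1.9 kcal/mol, margin 0.7 kcal/mol: enough in at least four of five counted steps. Here: 17.3 kcal/mol less 1.9 kcal/mol leaves 15.4 kcal/mol, against 15.3 kcal/mol computed: 0.1 kcal/mol apart, inside the margin.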